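Two bonds have to be made in `CO[C:3]([CH:7]=[CH2:1])=[CH2:8].CC[C:6]#[C:4]C(=O)C(F)(F)F>>CC[C:6]1=[C:4](C(=O)C(F)(F)F)[CH2:1][CH:7]=[C:3](OC)[CH2:8]1`: C1-C4 and C8-C6. None is broken outright. C1-C7 drops to a single bond, C3-C8 drops to a single bond, C7-C3 rises to a double bond, and C4-C6 drops to a double bond. C1 and C8 are the methylene ends of `[CH2:1]=[CH:7][C:3](=[CH2:8])OC`, with the methoxy group on C3. C4 and C6 are the alkyne carbons of `CC[C:6]#[C:4]C(=O)C(F)(F)F`. C4 carries the carbonyl with its trifluoromethyl group, and C6 carries the ethyl group. C1, C7, C3, C8, C6 and C4 make up the six-membered ring of `CCC1=C(C(=O)C(F)(F)F)CC=C(OC)C1`.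

What kind of step is this? The step drawn here, read from left to right, is a Diels-Alder reaction with an alkyne as the dienophile. Turning an acyl group about its bond to the alkyne carbon can give more than one saddle point, and only one of them is given here, so its barrier is not shown to be the lowest; a check of eight reactions of amide, aldehyde, trifluoromethyl ketone and diester alkynes (b3lyp-d3bj with def2-svp, up to five starts each) found two to four, the two lowest about the same in height on six, close on two.

At which level was the path located? The saddle point and the minima on both sides were optimised at B3LYP-D3(BJ)/def2-SVP in the gas phase, and at the saddle point the reacting atoms form a ring of six atoms. Every other level named below is a single point on those structures.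

Two questions are open for this one saddle point. How far does its barrier differ from level to level, and what height does each level give? For the energies, unless something else is named, barriers are counted from the separated molecules and given in electronic energy, in the gas phase, at B3LYP-D3(BJ)/def2-SVP.

What does the dispersion term do at the level of the geometry? At B3LYP-D3(BJ)/def2-SVP, in electronic energy, the D3(BJ) dispersion term lowers the barrier, counted from the separated molecules, by 10.8 kcal/mol.

What do the four other levels do to the barrier? Taking them one at a time, from B3LYP-D3(BJ)/def2-SVP to M06-2X/6-311+G(d,p)//B3LYP-D3(BJ)/def2-SVP the barrier, counted from the separated molecules, rises by 5.7 kcal/mol; both barriers are in electronic energy in the gas phase. Next, from B3LYP-D3(BJ)/def2-SVP to PBE0-D3(BJ)/def2-TZVP//B3LYP-D3(BJ)/def2-SVP the barrier, counted from the separated molecules, rises by 1.9 kcal/mol; both barriers are in electronic energy in the gas phase. Then, from B3LYP-D3(BJ)/def2-SVP to ωB97M-V/def2-TZVP//B3LYP-D3(BJ)/def2-SVP the barrier, counted from the separated molecules, rises by 8.2 kcal/mol; both barriers are in electronic energy in the gas phase. And finally, from B3LYP-D3(BJ)/def2-SVP to ωB97X-D/def2-TZVP//B3LYP-D3(BJ)/def2-SVP the barrier, counted from the separated molecules, rises by 8.2 kcal/mol; both barriers are in electronic energy in the gas phase.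

With the shifts told, what heights stand at these levels? Keeping the structures of the saddle point and of the minima on both sides as B3LYP-D3(BJ)/def2-SVP gave them, the barrier in electronic energy above the separated molecules in the gas phase is 9.7 kcal/mol at B3LYP-D3(BJ)/def2-SVP, 20.5 kcal/mol at B3LYP/def2-SVP, 15.4 kcal/mol at M06-2X/6-311+G(d,p), 11.6 kcal/mol at PBE0-D3(BJ)/def2-TZVP, 17.9 kcal/mol at ωB97M-V/def2-TZVP and 17.9 kcal/mol at ωB97X-D/def2-TZVP.

Now the reaction energies, in the same order of levels, for the two sides of the step: the open-chain pair on one side, the ring on the other. The whole step comes to a -66.2 kcal/mol reaction energy at B3LYP-D3(BJ)/def2-SVP in the gas phase, in electronic energy, between the separate, relaxed molecules of the two sides, beside a -56.2 kcal/mol reaction energy at B3LYP/def2-SVP//B3LYP-D3(BJ)/def2-SVP in the gas phase, in electronic energy, between the separate, relaxed molecules of the two sides. For the next two levels the step comes to a -62.9 kcal/mol reaction energy at M06-2X/6-311+G(d,p)//B3LYP-D3(BJ)/def2-SVP in the gas phase, in electronic energy, between the separate, relaxed molecules of the two sides and a -67.9 kcal/mol reaction energy at PBE0-D3(BJ)/def2-TZVP//B3LYP-D3(BJ)/def2-SVP in the gas phase, in electronic energy, between the separate, relaxed molecules of the two sides. The remaining two give a -63.4 kcal/mol reaction energy at ωB97M-V/def2-TZVP//B3LYP-D3(BJ)/def2-SVP in the gas phase, in electronic energy, between the separate, relaxed molecules of the two sides and a -62.9 kcal/mol reaction energy at ωB97X-D/def2-TZVP//B3LYP-D3(BJ)/def2-SVP in the gas phase, in electronic energy, between the separate, relaxed molecules of the two sides.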